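`COC(=O)[C:4](/[CH:2]=[N:6]/C(C)(C)C)=[N+:5]=[N-:9]`

On C4 of the open-chain reactant sit a methyl ester group and the diazo unit, and on N6 sits a tert-butyl group: `COC(=O)[C:4](/[CH:2]=[N:6]/C(C)(C)C)=[N+:5]=[N-:9]>>COC(=O)[c:4]1[cH:2][n:6](C(C)(C)C)[n:9][n:5]1`. As drawn, from left to right, this step is a ring closure of an alpha-diazoimine to a 1,2,3-triazole. In the reactant, C4 has three partners: the carbonyl carbon of the ester group, the imine carbon C2 and N5 of the diazo unit. N5 bears the formal positive charge and is bonded to the terminal nitrogen N9, which bears the formal negative charge. C2 carries one hydrogen and is double-bonded to N6. Along the chain the atoms run N9, N5, C4, C2, N6, with N9 and N6 at its two ends. One bond forms as drawn: N6-N9 joins those ends and closes a five-membered ring. In a drawing of the product with localised double bonds, C2-C4 rises to a double bond, and N6-C2 and C4-N5 each drop to a single bond. The product is neutral, with no formal charge on N5 or N9, and N6 is bonded to C2, N9 and the tert-butyl group. The zero of every barrier is the reactant at its lowest located minimum; the geometries are those optimised in the gas phase, and a solvent model enters by single-point energies on them; all barriers rest on electronic energies from B3LYP-D3(BJ)/def2-SVP. This step has a barrier of 5.8 kcal/mol in a conductor-like polarizable continuum model of acetonitrile and one of 5.3 kcal/mol in the SMD (solvation model based on density) continuum model of acetonitrile; that makes a shift of -0.5 kcal/mol. Among the steps counted for the class, 92 in all, the shifts centre on a median of -0.6 kcal/mol, with eight of ten inside -0.7 kcal/mol to -0.4 kcal/mol; this step, itself counted, lies within that span. With a further step of the class in view, the estimate of the barrier in the SMD model of acetonitrile is the value in the conductor-like model of acetonitrile less 0.6 kcal/mol, in most cases within 0.2 kcal/mol (so far does the span reach from its median); what the margin covers is the shift's spread among the counted steps, not a model's error. For the step at hand, 5.8 kcal/mol less 0.6 kcal/mol gives 5.2 kcal/mol, and the calculation in the SMD model of acetonitrile has 5.3 kcal/mol; the gap, 0.1 kcal/mol, lies inside the margin; with nothing taken off the gap would be 0.5 kcal/mol.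

How often such an estimate holds was counted on some computed cases of the class; for further cases it may hold less often.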